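`C[Se@:2]([CH2:1][C:9](c1ccc([N+](=O)[O-])cc1)=[CH2:7])=[O:6]`

Selenium, Se2, carries a methyl group, the oxygen O6 and the methylene carbon C1. Next to C1 stands C9, which bears a nitrophenyl ring and a double bond to the terminal methylene carbon C7.

The step as drawn is `C[Se@:2]([CH2:1][C:9](c1ccc([N+](=O)[O-])cc1)=[CH2:7])=[O:6]>>C[Se:2][O:6][CH2:7][C:9](c1ccc([N+](=O)[O-])cc1)=[CH2:1]`

Which bonds change? C7-O6 forms and C1-Se2 breaks. C9-C1 rises to a double bond, while C7-C9 and Se2-O6 each drop to a single bond. At the transition state the reacting atoms Se2, O6, C7, C9 and C1 form a ring of five atoms.

The step drawn here, read from left to right, is a [2,3]-sigmatropic rearrangement of an allylic sulfoxide or selenoxide (the Mislow-Evans type).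

How high is the barrier of this step, in which kind of energy, and counted from where? These questions belong together, for one saddle point can carry several correct numbers.

Unless something else is named, barriers are counted from the reactant at its lowest located minimum and given in electronic energy, in the gas phase, at ωB97M-V/def2-TZVP//B3LYP-D3(BJ)/def2-SVP. On this footing, the calculation arrives at a barrier that comes to 14.4 kcal/mol above the reactant at its lowest located minimum, in electronic energy at ωB97M-V/def2-TZVP//B3LYP-D3(BJ)/def2-SVP in the gas phase.

What does the vibrational correction do? Zero-point energy is the energy of vibration that a molecule retains in its lowest vibrational state. With this term the step has a barrier that comes to 14.0 kcal/mol above the reactant at its lowest located minimum, in electronic energy with zero-point energy at ωB97M-V/def2-TZVP//B3LYP-D3(BJ)/def2-SVP in the gas phase. At B3LYP-D3(BJ)/def2-SVP in the gas phase, electronic energy with zero-point energy in place of electronic energy moves the barrier, counted from the reactant at its lowest located minimum, by 0.4 kcal/mol: the two values count as about the same.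

And the thermal terms? The step comes out with a barrier that comes to 13.7 kcal/mol above the reactant at its lowest located minimum, in enthalpy at ωB97M-V/def2-TZVP//B3LYP-D3(BJ)/def2-SVP in the gas phase. For the free energy, the calculation places the saddle point at a barrier that comes to 14.4 kcal/mol above the reactant at its lowest located minimum, in free energy (harmonic, 1 atm) at ωB97M-V/def2-TZVP//B3LYP-D3(BJ)/def2-SVP in the gas phase. At B3LYP-D3(BJ)/def2-SVP in the gas phase, free energy (harmonic, 1 atm) in place of electronic energy moves the barrier, counted from the reactant at its lowest located minimum, by 0.0 kcal/mol: the two values count as about the same.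

What of the low modes? Their treatment enters in a barrier that comes to 14.3 kcal/mol above the reactant at its lowest located minimum, in free energy (low modes after Grimme, 1 atm) at ωB97M-V/def2-TZVP//B3LYP-D3(BJ)/def2-SVP in the gas phase.

What of the standard state? The harmonic treatment yields a barrier that comes to 14.4 kcal/mol above the reactant at its lowest located minimum, in free energy (harmonic, 1 M) at ωB97M-V/def2-TZVP//B3LYP-D3(BJ)/def2-SVP in the gas phase. The low-mode treatment yields a barrier that comes to 14.3 kcal/mol above the reactant at its lowest located minimum, in free energy (low modes after Grimme, 1 M) at ωB97M-V/def2-TZVP//B3LYP-D3(BJ)/def2-SVP in the gas phase.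

From where is the count taken? One molecule reacts here, so the count involves a single species. The minimum at the reactant end of the path is a starting point of its own. Counted from there, the step has a barrier that comes to 14.4 kcal/mol above the minimum at the reactant end of the path, in electronic energy at ωB97M-V/def2-TZVP//B3LYP-D3(BJ)/def2-SVP in the gas phase.

Where does the step lead?

The step has a -15.5 kcal/mol reaction energy between the minima at the two ends of the path, in electronic energy at ωB97M-V/def2-TZVP//B3LYP-D3(BJ)/def2-SVP in the gas phase.

The step shows a -19.6 kcal/mol reaction energy between the minima at the two ends of the path, in electronic energy at B3LYP-D3(BJ)/def2-SVP in the gas phase.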